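How high is the barrier of the step `[N-:8]=[N+:3]=[O:2].C[C:9]#[C:4]c1ccc(C#N)cc1>>C[c:9]1[o:2][n:3][n:8][c:4]1-c1ccc(C#N)cc1` at each level of theory available for it, and what reaction energy comes with each value?

The bonds change in a ring of five atoms at the saddle point: O2, N3, N8, C4 and C9. In `[N-:8]=[N+:3]=[O:2]` the atoms N8, N3 and O2 form a chain, with nitrogen at one end and oxygen at the other. In `C[C:9]#[C:4]c1ccc(C#N)cc1` C9 carries the methyl group and C4 carries the benzene ring with the cyano group. Two bonds form: O2-C9 joins the oxygen end to the carbon with the methyl group, and N8-C4 joins the nitrogen end to the carbon with the benzene ring. C9-C4, drawn triple in the alkyne, stands as a bond of the new ring in `C[c:9]1[o:2][n:3][n:8][c:4]1-c1ccc(C#N)cc1`, as do O2-N3 and N3-N8. As drawn, from left to right, this step is a 1,3-dipolar cycloaddition of nitrous oxide to an alkyne.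

The saddle point and the minima on both sides were optimised at B3LYP-D3(BJ)/def2-SVP; every other level here is a single point on those geometries. How high is the saddle point at the geometry's own level, what does each other level give, and by how much does each value differ from that one? Here the level is B3LYP-D3(BJ)/def2-SVP in the gas phase, energies are told in electronic energy and a barrier is measured from the complex of the two partners, save where something else is named.

The calculation gives a 29.3 kcal/mol barrier in electronic energy above the complex of the two partners at B3LYP-D3(BJ)/def2-SVP in the gas phase. The step as a whole comes with a -39.4 kcal/mol reaction energy in electronic energy between the minima at the two ends of the path at B3LYP-D3(BJ)/def2-SVP in the gas phase.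

What stands there once the dispersion term is left out? That version of the level has a 31.4 kcal/mol barrier in electronic energy above the complex of the two partners at B3LYP/def2-SVP//B3LYP-D3(BJ)/def2-SVP in the gas phase. It comes with a -37.0 kcal/mol reaction energy in electronic energy between the minima at the two ends of the path at B3LYP/def2-SVP//B3LYP-D3(BJ)/def2-SVP in the gas phase. At B3LYP-D3(BJ)/def2-SVP, in electronic energy, the D3(BJ) dispersion term lowers the barrier, counted from the complex of the two partners, by 2.1 kcal/mol.

What does a change of basis set give? The next single point yields a 29.4 kcal/mol barrier in electronic energy above the complex of the two partners at B3LYP/6-31G(d)//B3LYP-D3(BJ)/def2-SVP in the gas phase. For the whole step it finds a -41.2 kcal/mol reaction energy in electronic energy between the minima at the two ends of the path at B3LYP/6-31G(d)//B3LYP-D3(BJ)/def2-SVP in the gas phase. From B3LYP-D3(BJ)/def2-SVP to B3LYP/6-31G(d)//B3LYP-D3(BJ)/def2-SVP the barrier, counted from the complex of the two partners, moves by 0.1 kcal/mol: the two values count as about the same; both barriers are in electronic energy in the gas phase.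

What does a second functional give on the basis set of the geometry's level, with the dispersion term in place? The saddle point now stands at a 29.6 kcal/mol barrier in electronic energy above the complex of the two partners at PBE0-D3(BJ)/def2-SVP//B3LYP-D3(BJ)/def2-SVP in the gas phase. The two ends of the path are separated by a -45.5 kcal/mol reaction energy in electronic energy between the minima at the two ends of the path at PBE0-D3(BJ)/def2-SVP//B3LYP-D3(BJ)/def2-SVP in the gas phase. From B3LYP-D3(BJ)/def2-SVP to PBE0-D3(BJ)/def2-SVP//B3LYP-D3(BJ)/def2-SVP the barrier, counted from the complex of the two partners, moves by 0.3 kcal/mol: the two values count as about the same; both barriers are in electronic energy in the gas phase.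

Two levels remain, and each differs from the geometry's level in functional and in basis set. What do they give for this saddle point? The first of them has a 34.2 kcal/mol barrier in electronic energy above the complex of the two partners at M06-2X/6-311+G(d,p)//B3LYP-D3(BJ)/def2-SVP in the gas phase. Its value for the whole step is a -40.4 kcal/mol reaction energy in electronic energy between the minima at the two ends of the path at M06-2X/6-311+G(d,p)//B3LYP-D3(BJ)/def2-SVP in the gas phase. From B3LYP-D3(BJ)/def2-SVP to M06-2X/6-311+G(d,p)//B3LYP-D3(BJ)/def2-SVP the barrier, counted from the complex of the two partners, rises by 4.9 kcal/mol; both barriers are in electronic energy in the gas phase.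

The second of them has a 33.1 kcal/mol barrier in electronic energy above the complex of the two partners at ωB97M-V/def2-TZVP//B3LYP-D3(BJ)/def2-SVP in the gas phase. Its value for the whole step is a -42.0 kcal/mol reaction energy in electronic energy between the minima at the two ends of the path at ωB97M-V/def2-TZVP//B3LYP-D3(BJ)/def2-SVP in the gas phase. From B3LYP-D3(BJ)/def2-SVP to ωB97M-V/def2-TZVP//B3LYP-D3(BJ)/def2-SVP the barrier, counted from the complex of the two partners, rises by 3.8 kcal/mol; both barriers are in electronic energy in the gas phase.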